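`C[c:6]1[n:2][n:3](C2OCCO2)[c:5](=O)[o:8]1>>C[C:6]#[N+:2][N-:3]C1OCCO1.O=[C:5]=[O:8]`

`C[Si](C)(C)C[n:3]1[n:2][c:6](C)[o:8][c:5]1=O>>C[Si](C)(C)C[N-:3][N+:2]#[C:6]C.O=[C:5]=[O:8]`

The pair shown is made of two reactions of a single class: from left to right as drawn, a loss of carbon dioxide from a 1,3,4-oxadiazol-2(3H)-one to a nitrile imine each time.

One group on N3 is the single change between the two structures: the 1,3-dioxolan-2-yl member has a five-membered ring bonded there through its carbon between two oxygens, and the (trimethylsilyl)methyl member has a methylene carbon bonded there, with a silicon bearing three methyl groups on that carbon. On the left-hand side of each reaction stands one molecule, a five-membered ring of C6, N2, N3, C5 and O8, with a methyl group on C6 and a carbonyl oxygen on C5. On the right-hand side stand two molecules: carbon dioxide, built from C5, O8 and that carbonyl oxygen, and an open chain of C6, N2 and N3 with the methyl group on C6. The ring bonds C6-O8 and N3-C5 are gone. New on the right-hand side are the third bond between C6 and N2, the second bond between C5 and O8, and formal charges, plus on N2 and minus on N3. The changed group is bonded directly to N3 on both sides: on the left-hand side N3 is a ring atom that holds the bond to C5, and on the right-hand side it is the negative end of the chain. Neither atom of C6-O8 carries the group.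

The level B3LYP-D3(BJ)/def2-SVP and the gas phase are common to the four reaction energies; reactants and products keep the structures optimised at B3LYP-D3(BJ)/def2-SVP, where their harmonic frequencies are computed as well; right-hand side less left-hand side, taken between the separate, relaxed molecules of the two sides: that is either member's reaction energy; a difference of 1.0 kcal/mol or less is too close to call; above that, the lower reaction energy is the more negative or less positive one; in the free energies the temperature is 298.15 K and each molecule is an ideal gas at 1 atm; where one molecule becomes two, vibration is traded for the free motion of a further molecule, and the entropy so gained puts the reaction energy in free energy below the electronic one.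

Taken in electronic energy, the reaction energy is 47.6 kcal/mol in the 1,3-dioxolan-2-yl member's case and 50.4 kcal/mol in the (trimethylsilyl)methyl member's; the difference comes to 2.8 kcal/mol, and the lower value belongs to the 1,3-dioxolan-2-yl member.

The 1,3-dioxolan-2-yl member's reaction energy in free energy amounts to 30.2 kcal/mol, the (trimethylsilyl)methyl member's to 34.0 kcal/mol; the difference comes to 3.8 kcal/mol, and the lower value belongs to the 1,3-dioxolan-2-yl member.

The difference, the (trimethylsilyl)methyl member's reaction energy less the 1,3-dioxolan-2-yl member's, is itself a reaction energy: that of a formal exchange, the (trimethylsilyl)methyl member's reaction run forwards and the 1,3-dioxolan-2-yl member's run backwards.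

The shifts from electronic energy to free energy are -17.4 kcal/mol (the 1,3-dioxolan-2-yl member) and -16.4 kcal/mol (the (trimethylsilyl)methyl member): the difference goes from +2.8 kcal/mol to +3.8 kcal/mol, a change of 1.0 kcal/mol.

From 41 reactions of this class 86 pairs were formed and counted: by size, reaction energies shift by 16.4 kcal/mol in the median and differences change by 0.3 kcal/mol; eight in ten differences change by no more than 0.7 kcal/mol; a lower member can be named in electronic energy in 49 pairs: in free energy the same member is lower in 44, the other in none, and the call is too close in 5; this pair is part of that count.

On a further pair from this class, carry the difference in electronic energy over unchanged; eight times out of ten the difference in free energy lies within 0.7 kcal/mol of that; of the 49 ranked pairs the ranking survives in 44; single reaction energies are shifted at least twice as much, 16.4 kcal/mol against 0.3 kcal/mol in the median; the accuracy of the harmonic treatment is not what these counts test.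

Held against that rule, this pair's difference changes by 1.0 kcal/mol, outside the rule's 0.7 kcal/mol; the 1,3-dioxolan-2-yl member stays the lower member, in electronic energy and in free energy.

How often such an estimate holds was counted on some computed cases of the class; for further cases it may hold less often.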